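`C[C@H]1[C@@H](C=O)[C@@H:6]2[N:1]=[N:8][C@@:4]1(C)[N:2]=[N:7]2`

C4-N2 and N7-C6 are the two bonds that have to break in `C[C@H]1[C@@H](C=O)[C@@H:6]2[N:1]=[N:8][C@@:4]1(C)[N:2]=[N:7]2>>C[C@H]1[C@@H](C=O)[CH:6]=[N:1][N:8]=[C:4]1C.[N:7]#[N:2]`.

As drawn, from left to right, this step is a retro-Diels-Alder loss of dinitrogen from the bicyclic adduct of an azine and an alkene.

What is the starting molecule? It is a bicycle whose bridgeheads are C4 and C6. Three bridges of two atoms each join them: N1-N8 and N2-N7, both drawn as nitrogen-nitrogen double bonds, and a pair of saturated carbons. N1 and N7 stand on C6, N8 and N2 on C4. Any two bridges make a six-membered ring.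

What sits at the reacting atoms? C4 carries a methyl group, C6 a hydrogen. The bridge carbon bonded to C4 bears a second methyl group, and the bridge carbon bonded to C6 bears a formyl group.

What is new on the product side? N2 and N7 leave as `[N:7]#[N:2]`, with N2-N7 as its triple bond. The remaining ring, `C[C:4]1=[N:8][N:1]=[CH:6][C@H](C=O)[C@@H]1C`, is six-membered, closed through C4, N8, N1, C6 and the two bridge carbons. C4-N8 rises to a double bond, C6-N1 rises to a double bond, and N1-N8 drops to a single bond. C4 now bears its methyl group and C6 its hydrogen, each on a carbon-nitrogen double bond.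

Counted from the reactant at its lowest located minimum: electronic energies, gas phase, geometries from B3LYP-D3(BJ)/def2-SVP throughout. This step's barrier is 10.8 kcal/mol at B3LYP-D3(BJ)/def2-SVP and 14.0 kcal/mol at ωB97M-V/def2-TZVP: it moves by +3.2 kcal/mol. For that change the class's median is +3.3 kcal/mol over 376 steps computed alike; eight of ten lie between +2.8 kcal/mol and +3.8 kcal/mol; this step lies inside that span. What carries over to a next step computed alike is the barrier at B3LYP-D3(BJ)/def2-SVP plus the class's median, with an allowance of 0.5 kcal/mol, as an estimate of the barrier at ωB97M-V/def2-TZVP: the sum lay that near in eight of ten or more of the steps counted. Two distances for this step: 3.2 kcal/mol between its barriers at B3LYP-D3(BJ)/def2-SVP and at ωB97M-V/def2-TZVP as they stand, 0.1 kcal/mol once the median is added (14.1 kcal/mol): the latter is within the allowance. The 376 steps counted include this step.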